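`N#Cc1ccc(cc1)Nc1nc(Oc2c(cc(cc2C)C#N)C)c(/C=C/C(=O)[N:2]2[CH2:4][CH2:3][N:5](C(C(F)(F)F)=O)[CH2:1][CH2:6]2)cn1`

Next to the ring sit a trifluoroacetyl group on N5 and, on N2, the carbonyl of an unsaturated amide chain that runs out to a pyrimidine carrying an aryl ether and an anilino group.

`N#Cc1ccc(cc1)Nc1nc(Oc2c(cc(cc2C)C#N)C)c(/C=C/C(=O)[N:2]2[CH2:4][CH2:3][N:5](C(C(F)(F)F)=O)[CH2:1][CH2:6]2)cn1`

The moving part is the ring C4-C3-N5-C1-C6-N2, closed by the bond from N2 to C4. What happens here is a piperazine ring leaving its chair. From the chair the ring moves to a twist-boat. A neural network potential named OrbMol v2 produced both energies and geometries.

The forecaster read both ring nitrogens as amide nitrogens held almost flat by their carbonyls, with the trifluoroacetyl group pulling especially hard on N5. It took the ring for a doubly flattened chair, in which only the carbons of the C4-C3 and C1-C6 bridges kept real torsional preferences. Flat nitrogens, it reasoned, made eclipsing about the bonds to nitrogen matter less, so the twist-boat ought to cost less than in cyclohexane. Yet the passage still had to eclipse one of those bridges, and puckering had to twist the amides at some cost in resonance. It judged the strain between the acyl groups and neighbouring ring hydrogens to change only a little along the path, found no axial substituents on the ring carbons whose relief could help the twist form, and treated the distant aromatic parts as spectators. It settled on a barrier a little under that of cyclohexane and a twist-boat clearly above the chair.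

The scale is gas-phase electronic energy, from the starting form, if nothing else is said. The path goes through a climb of 6.7 kcal/mol in electronic energy to the saddle point. The path began from a single initial conformer. On the barrier in electronic energy the forecaster said 10.5 kcal/mol, which is 3.8 kcal/mol too high. Thermal corrections give 7.7 kcal/mol as the free energy of activation at 298 K (Grimme's treatment of low modes). The step ends 3.2 kcal/mol above its start in electronic energy. For the end minus the start in electronic energy the forecast was 4.5 kcal/mol, 1.3 kcal/mol too high. The potential was fitted to ωB97M-V in def2-TZVPD. The free energy of the step at 298 K comes to 4.0 kcal/mol. The twist-boat keeps a return barrier of 3.5 kcal/mol in electronic energy.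

Geometry next, for the notes. The total pucker of the ring is 0.55 Å in the chair, 0.58 Å at the transition state and 0.76 Å in the twist-boat. At the transition state the total of the bond angles around N5 comes to 360°; it is about 360° in the chair and about 360° in the twist-boat. The total of the bond angles around N2 is about 355° in the chair, 349° at the saddle and about 355° in the twist-boat. Other ways out of this chair, and the other chair, were not computed.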